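`CCC[C:2](=[O:10])[CH:4]=[C:5]=[O:6].C[C:8]#[C:9]C`

The question: what barrier does this step have in two kinds of calculation on one set of geometries, where does the step stand among its class, and what is to be allowed for on a next step of that class?

As drawn, a propyl group sits on C2, one hydrogen on C4, and a methyl group on each of C8 and C9: `CCC[C:2](=[O:10])[CH:4]=[C:5]=[O:6].C[C:8]#[C:9]C>>CCC[c:2]1[o:10][c:8](C)[c:9](C)[c:5](=[O:6])[cH:4]1`. The step drawn here, read from left to right, is a [4+2] cycloaddition of an alpha-oxoketene with an alkyne to a 4H-pyran-4-one.

The alpha-oxoketene `CCC[C:2](=[O:10])[CH:4]=[C:5]=[O:6]` holds two units joined through C4. One is a ketone: C2 bears the propyl group, is double-bonded to O10 and is single-bonded to C4. The other is the ketene unit: C4 is double-bonded to C5, and C5 is double-bonded to O6, so C5 bears no substituent beyond these two double bonds. The alkyne `C[C:8]#[C:9]C` is symmetric as drawn: C8 and C9 are joined by a triple bond, and each bears one methyl group. The two alkyne carbons are equivalent, so which of them meets O10 makes no difference to the drawn product.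

Two bonds form: O10-C8 joins the ketone oxygen to one alkyne carbon, and C5-C9 joins the ketene carbon to the other. Along the chain O10, C2, C4, C5, the bond O10-C2 drops to a single bond, C4-C5 drops to a single bond, and C2-C4 rises to a double bond. The triple bond C8-C9 becomes a double bond. C5-O6 is drawn as a double bond on both sides of the arrow. No bond breaks, and no atom leaves.

What is new in `CCC[c:2]1[cH:4][c:5](=[O:6])[c:9](C)[c:8](C)[o:10]1` is one six-membered ring with a single ring oxygen, O10, which now bears C2 and C8, while C5 now bears C4, C9 and O6 as the ring ketone.

Geometries from B3LYP-D3(BJ)/def2-SVP; on them electronic energies in the gas phase, barriers from the separated molecules. At B3LYP-D3(BJ)/def2-SVP this step's barrier is 14.1 kcal/mol, at B3LYP-D3(BJ)/def2-TZVP 17.9 kcal/mol: a move by +3.8 kcal/mol. The 127 steps of its class computed alike show +3.4 kcal/mol in the median for that change, eight of ten between +2.9 kcal/mol and +4.1 kcal/mol: this step lies inside that span. A next step of this class computed alike: its barrier at B3LYP-D3(BJ)/def2-SVP plus the class's median, give or take 0.7 kcal/mol, is what to expect at B3LYP-D3(BJ)/def2-TZVP: it held in eight of ten or more of these steps. For this step too the sum came within the allowance: 17.5 kcal/mol, 0.4 kcal/mol from its barrier at B3LYP-D3(BJ)/def2-TZVP; taken as it is, the barrier at B3LYP-D3(BJ)/def2-SVP misses that at B3LYP-D3(BJ)/def2-TZVP by 3.8 kcal/mol; this step is one of the 127 steps counted.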